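A: Start with the drawn reactant, `C=N/[CH:5]=[C:8](\[OH:1])[C:6](=C)C`. C8 carries the hydroxyl oxygen O1 and the isopropenyl carbon C6. C8 is double-bonded to C5, and C5 carries one hydrogen and the imine nitrogen.

B: And the product?

A: It is `[H]/[O+:1]=[C-:8]\[CH:5](N=C)[C:6](=C)C`. The isopropenyl group now sits on C5, beside the imine nitrogen. C8 keeps only O1 and C5 as neighbours, and it is drawn with a formal negative charge against a positive one on O1.

B: Then the bookkeeping is short. C6-C5 forms, C8-C6 breaks. In the drawing C8-C5 drops to a single bond and C8-O1 rises to a double bond.

A: Yes, a shift of a carbon group from one carbon to its neighbour. C5, C6 and C8 make a three-membered ring at the transition state, and O1 lies outside it.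

B: What would one say from the structures alone?

A: The forecaster reasoned that C8 ends as a divalent carbon supported by the hydroxyl lone pair. It reasoned that the conjugation of the enol would all be spent on the way. The forecaster argued that the reverse migration should be very easy, so the forward step would have to climb almost the whole gap between the two ends. From that it expected a late transition state.

B: And the two bonds to C6?

A: The forecaster pictured a single bridged arrangement of three centres, so it expected the two bonds to change together. It expected one stage without any intermediate. For the height, the forecaster thought the hydroxyl group would bring the cost of making the divalent carbon down, and that the remaining effects would roughly cancel.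

B: Fine. Before numbers, the conventions.

A: On energies, what follows is electronic energy at B3LYP-D3(BJ)/def2-SVP in the gas phase wherever nothing else is named, with each barrier counted from the minimum at the reactant end of the path. On the bonds, by bond order is meant the Wiberg bond order in the IAO basis, by charge the IAO charge.

B: Then go to the top of the path and look at C6 between its two partners.

A: There, 51% into the stretch of the path in which the bonds change, the electronic energy at B3LYP-D3(BJ)/def2-SVP in the gas phase stands at 82.5 kcal/mol above the minimum at the reactant end of the path; C6-C5 is 1.76 Å long (bond order 0.58), C8-C6 is 1.74 Å long (0.59).

B: Where on the path does that saddle point belong?

A: The blind forecast that the transition state would be late does not hold: judged by how far the bond changes have come, the transition state is central.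

B: How high is the climb?

A: The calculation finds a barrier in electronic energy above the minimum at the reactant end of the path at B3LYP-D3(BJ)/def2-SVP in the gas phase that comes to 82.5 kcal/mol. A single-point energy on the same geometry yields a barrier in electronic energy above the minimum at the reactant end of the path at ωB97M-V/def2-TZVP//B3LYP-D3(BJ)/def2-SVP in the gas phase that comes to 78.3 kcal/mol.

B: Set that against the estimate.

A: As to the height, the blind forecast of 62.0 kcal/mol for the barrier in electronic energy above the minimum at the reactant end of the path at B3LYP-D3(BJ)/def2-SVP in the gas phase lies 20.5 kcal/mol under the calculated value.

B: Now the product end. What do C6 and its old partner C8 look like there?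

A: Close to the end, 97% into the stretch of the path in which the bonds change, the electronic energy at B3LYP-D3(BJ)/def2-SVP in the gas phase stands at 62.6 kcal/mol above the minimum at the reactant end of the path; C6-C5 is 1.54 Å long (bond order 0.94), C8-C6 is 2.25 Å long (0.08).

B: Is there any pause between those two points?

A: Regarding the shape of the path: the blind forecast that the path would run in one stage holds: along the path the bonds change in one stage.

B: That leaves the sequence of the two bonds to C6.

A: On that question, the forecast that the two bonds would change together along the path is left without a verdict here.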